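Two alcohols meet the same imine, `C/[CH:4]=[N:8]/C`. In `[OH:9][CH2:6]c1cccc(C(F)(F)F)c1` the carbinol carbon C6 bears a 3-(trifluoromethyl)phenyl group, and in `[OH:9][CH2:6]C(F)F` the same carbon bears a difluoromethyl group. Besides that group, C6 holds H6 and O9, and O9 holds H9. The imine offers C4 and N8, joined by a double bond.

The first member is drawn as `FC(F)(F)c1cccc([CH2:6][OH:9])c1.C/[CH:4]=[N:8]/C>>FC(F)(F)c1cccc([CH:6]=[O:9])c1.C[CH2:4][NH:8]C`. The second runs the same way and ends in `[O:9]=[CH:6]C(F)F`. The new bonds are H6-C4 and H9-N8; H6-C6 breaks, O9-H9 breaks, C6-O9 rises to a double bond and C4-N8 drops to a single bond. The group that varies stands directly on C6, one of the reacting atoms. The trifluoromethyl group on the ring stands further off, at a meta position.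

What should this change do to the barrier? The forecaster reasoned that the transfer of H6 as a hydride would be the demanding part. The forecaster thought that C6 would take on partial positive charge as H6 left. It reasoned that the aryl ring would spread this charge by conjugation, and it judged that the meta trifluoromethyl group would blunt this only somewhat. The forecaster expected the difluoromethyl group to pull electron density from C6 and make H6 less hydridic. It thought that the acidity of the difluoromethyl alcohol would ease the move of H9 to N8, but it judged that this easy component could not compensate. The forecaster concluded that the 3-(trifluoromethyl)phenyl member would have the lower barrier, and it guessed a definite gap between the two.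

What follows is electronic energy at ωB97M-V/def2-TZVP on geometries from B3LYP-D3(BJ)/def2-SVP in the gas phase wherever nothing else is named, with each barrier counted from the separated molecules. The blind forecast that the 3-(trifluoromethyl)phenyl member would have the lower barrier holds: the barrier in electronic energy above the separated molecules at ωB97M-V/def2-TZVP//B3LYP-D3(BJ)/def2-SVP in the gas phase for the difluoromethyl member, 28.2 kcal/mol, is higher than that for the 3-(trifluoromethyl)phenyl member, 26.3 kcal/mol. On the size of the difference, the blind forecast of 4.0 kcal/mol for the gap by which the 3-(trifluoromethyl)phenyl member would lie below the other, both barriers taken in electronic energy above the separated molecules at ωB97M-V/def2-TZVP//B3LYP-D3(BJ)/def2-SVP in the gas phase, came out 2.1 kcal/mol too large. From one member to the other, the barrier in electronic energy above the separated molecules at ωB97M-V/def2-TZVP//B3LYP-D3(BJ)/def2-SVP in the gas phase of the 3-(trifluoromethyl)phenyl member lies 1.9 kcal/mol below that of the difluoromethyl member.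

Now the two transition states: by bond order is meant the Wiberg bond order in the IAO basis, at B3LYP-D3(BJ)/def2-SVP. The varied group stands on C6, and H6 leaves that atom. How far have H6-C6 and H6-C4 come? The two members are about the same in the share of its change in bond order that H6-C4 has made, the share of its change in bond order that H6-C6 has made and the synchronicity, all at the transition state. H6-C6 and H6-C4 are about equally far along at the transition state of the 3-(trifluoromethyl)phenyl member, and at the transition state of the difluoromethyl member, H6-C6 and H6-C4 are about equally far along.

What of H9, on its way from O9 to N8? The share of its change in bond order that O9-H9 has made at the transition state of the difluoromethyl member, 75%, is larger than that at the transition state of the 3-(trifluoromethyl)phenyl member, 65%. The share of its change in bond order that H9-N8 has made at the transition state of the difluoromethyl member, 73%, is larger than that at the transition state of the 3-(trifluoromethyl)phenyl member, 63%. O9-H9 and H9-N8 are about equally far along at the transition state of the 3-(trifluoromethyl)phenyl member, and O9-H9 and H9-N8 are about equally far along at the transition state of the difluoromethyl member. Beside the bond that H6 leaves, at the transition state of the 3-(trifluoromethyl)phenyl member, H9-N8 is further along than H6-C6, and H9-N8 is further along than H6-C6 at the transition state of the difluoromethyl member.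

How does the whole set of bonds stand? The mean share of their change in bond order that the four forming and breaking bonds have made at the transition state of the difluoromethyl member, 55%, is larger than that at the transition state of the 3-(trifluoromethyl)phenyl member, 49%, and the transition state is central in both members.

Where does the step end? The reaction energy in electronic energy between the separate, relaxed molecules of the two sides at ωB97M-V/def2-TZVP//B3LYP-D3(BJ)/def2-SVP in the gas phase for the difluoromethyl member, 5.1 kcal/mol, is higher than that for the 3-(trifluoromethyl)phenyl member, -5.4 kcal/mol.

Does the share of change made by O9-H9 go along with the barrier here?

In this pair the lower barrier in electronic energy above the separated molecules at ωB97M-V/def2-TZVP//B3LYP-D3(BJ)/def2-SVP in the gas phase goes with the smaller share of its change in bond order that O9-H9 has made at the transition state.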